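`C/[N:2]=[CH:1]/[O:9][c:6]1ccc(Cl)cn1`

C6-N2 forms and C6-O9 breaks in the reaction as drawn: `C/[N:2]=[CH:1]/[O:9][c:6]1ccc(Cl)cn1>>C[N:2]([CH:1]=[O:9])[c:6]1ccc(Cl)cn1`. The step drawn here, read from left to right, is a Chapman rearrangement. The reactant is an aryl imidate. Its chain starts at a methyl group on N2; N2 is doubly bonded to C1, C1 bears one hydrogen and is singly bonded to O9, and O9 is singly bonded to the ring carbon C6. The aryl group is a six-membered pyridine ring that carries one chlorine. C6 is the ring carbon next to the ring nitrogen, and the chlorine stands on the ring carbon across from C6. The product is a formamide, in which N2 has three neighbours: the methyl carbon, C1 and C6. On the product side C6-N2 is the new bond and C6-O9 is gone, and C6 passes from O9 to N2. O9 is now bound to C1 alone: O9-C1 rises to a double bond, and C1-N2 drops to a single bond. The neighbours of C6 on the reactant side are the ring nitrogen, a ring carbon and an oxygen; on the product side, the oxygen's place is taken by a nitrogen that bears a methyl group and a formyl group. By reaction energy is meant the difference between the reactant and the product, each at its lowest located minimum; all energies are electronic energies in the gas phase; the geometries come from B3LYP-D3(BJ)/def2-SVP and stay the same at both levels. At B3LYP/def2-SVP this step's reaction energy is -22.2 kcal/mol; at B3LYP-D3(BJ)/def2-SVP it is -23.9 kcal/mol; that is a shift of -1.7 kcal/mol. Within the class, over 151 counted steps, the shift has a median of -2.4 kcal/mol, eight of ten from -3.4 kcal/mol to -1.7 kcal/mol; this step is among those counted and lies at the upper end of that span. For a further step of this class, the reaction energy at B3LYP-D3(BJ)/def2-SVP is estimated as the one at B3LYP/def2-SVP less 2.4 kcal/mol; the margin is 1.0 kcal/mol, that span's farthest reach from its median; the margin tells how well the one level can stand in for the other in this class, not how accurate either is. Applied to this step, the rule turns -22.2 kcal/mol into -24.6 kcal/mol (less 2.4 kcal/mol); the value computed at B3LYP-D3(BJ)/def2-SVP is -23.9 kcal/mol, a gap of 0.7 kcal/mol, inside the margin.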